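`C/N=[C:3](/N)[C:9](=[O:5])[CH2:2]C`

Question: for the reaction below, which bonds change, and what margin does its barrier call for on a further step of its class?

C9 is a ketone carbon, double-bonded to O5 and bonded to two further carbons, C3 and C2. C3 is an amidine carbon, with an amino group and a double bond to a nitrogen that carries a methyl group. C2 is a methylene carbon with a methyl group on it. The reaction as drawn is `C/N=[C:3](/N)[C:9](=[O:5])[CH2:2]C>>[O+:5]#[C-:9].C/N=[C:3](/N)[CH2:2]C`. This step is classed by the bonds that change in it: a carbon-carbon bond forms, two carbon-carbon bonds break and a carbon-oxygen double bond becomes a triple bond; the other members are steps that start from one molecule, taken from two public data sets and computed anew, that share this pattern. Of a structure only the changing bonds, and which of them have an atom in common, decide on membership; 10 non-hydrogen atoms is the largest member's size.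

The single reactant, `C[CH2:2][C:9](=[O:5])/[C:3](N)=N\C`, is an amidine with a propanoyl group on C3. C3-C9 and C2-C9 break, and the unit of C9 and O5 becomes carbon monoxide, `[C-:9]#[O+:5]`, drawn with a triple bond, a negative formal charge on C9 and a positive formal charge on O5. The new bond C2-C3 forms, and at the saddle point C2, C3 and C9 form a three-membered ring with O5 outside it. The other product, `C[CH2:2]/[C:3](N)=N\C`, is an amidine in which C3 bears an ethyl group, bonded through C2.

In this class one molecule passes through the saddle point; its barriers here are measured from the minimum at the reactant end of the path, at B3LYP-D3(BJ)/def2-SVP, on that level's own geometries and harmonic frequencies, the gas ideal at 1 atm, 298.15 K. To the electronic barrier are added the changes in zero-point energy and thermal enthalpy and the entropy term, which is minus the temperature times the change in entropy. This step's barrier: 79.3 kcal/mol in electronic energy, 76.9 kcal/mol in free energy; the correction is -2.4 kcal/mol. -3.1 kcal/mol is the median correction over 36 of the class's steps, and -4.4 kcal/mol to -2.2 kcal/mol holds four in five of them; the step told here lies inside that range. To estimate a further step of this class, take 3.1 kcal/mol off its electronic barrier and expect to be within 1.3 kcal/mol, as for at least four in five counted steps. For this step the median correction gives 76.2 kcal/mol, the computed barrier 76.9 kcal/mol: a gap of 0.7 kcal/mol, inside the margin.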